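In `C[S@@+:5]([CH2:9][CH:7]=[CH2:1])[CH-:4]c1cccc(C#N)c1>>C[S:5][C@@H:4](c1cccc(C#N)c1)[CH2:1][CH:7]=[CH2:9]`, S5 of the reactant carries a formal positive charge and three carbon groups: a methyl group, the methylene carbon C9 of an allyl chain, and C4. C4 carries a formal negative charge, one hydrogen and a benzene ring, and a cyano group stands on that ring meta to C4. Along the allyl chain, a single bond joins C9 to C7, and a double bond joins C7 to the terminal methylene carbon C1. The step drawn here, read from left to right, is a [2,3]-sigmatropic rearrangement of an allylic sulfonium or ammonium ylide. The drawing specifies the configuration at S5 in the reactant. C1-C4 forms and C9-S5 breaks in the same step, while C7-C9 rises to a double bond and C1-C7 drops to a single bond. The product is a neutral thioether in which C4 is a stereocentre of specified configuration, bearing hydrogen, the substituted benzene ring, S5 and the new bond to C1, and C9 is now the terminal methylene carbon of the alkene. B3LYP-D3(BJ)/def2-SVP, gas phase, for energies, geometries and harmonic frequencies alike; in this class one molecule passes through the saddle point, and both barriers count from the reactant at its lowest located minimum. The zero-point energy is the vibrational energy left at absolute zero; the saddle point's share less the starting point's is added to the electronic barrier. The correction of -0.7 kcal/mol carries this step's electronic barrier, 1.4 kcal/mol, to the barrier with zero-point energy, 0.7 kcal/mol. The corrections of 67 counted steps of the class have a median of -0.9 kcal/mol; four fifths lie from -1.5 kcal/mol to -0.6 kcal/mol; the step told here lies inside that range. To estimate a further step of this class, take 0.9 kcal/mol off its electronic barrier and expect to be within 0.6 kcal/mol, as for at least four in five counted steps. What the median correction gives here, 0.5 kcal/mol, misses the computed 0.7 kcal/mol by 0.2 kcal/mol: inside the margin.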